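`C[C:9](=O)[N:3](C)/[C:1](C)=[N:7]/CC#N`

We look at the reacting atoms as drawn. C9 carries a methyl group and the carbonyl oxygen, and it is bonded to N3. N3 bears a methyl group of its own and is bonded to C1, which carries a third methyl group. N7 is doubly bonded to C1 and bears the cyanomethyl group. We write the change on the board: `C[C:9](=O)[N:3](C)/[C:1](C)=[N:7]/CC#N>>C[C:9](=O)[N:7](CC#N)/[C:1](C)=[N:3]/C`. As drawn, from left to right, this step is a 1,3-shift of an acyl group between the two nitrogens of an amidine. C9-N7 forms and C9-N3 breaks in the same step, while C1-N7 drops to a single bond and N3-C1 rises to a double bond.

From the structures one would expect the amidine to be a good internal nucleophile. The forecaster reasoned that delocalization through the conjugated system would already weaken the bond that breaks. The nucleophilicity of N7 should be adequate. The forecaster argued that the saddle point would force poor orbital alignment and give up amide conjugation, and it expected these costs to keep the barrier up.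

The forecaster judged that the reactant would have the better push-pull arrangement. It reasoned that N3 would donate into both the carbonyl and the amidine, with N7 at the accepting imine end. In the product the cyanomethyl group should weaken N7 as a donor, and the methyl group on N3 should make the imine end less accepting. The forecaster expected both conjugations to be somewhat diminished, and it expected the product to lie above the reactant.

Now we need numbers. For all that we write from here on, unless something else is named, an energy here is an electronic energy at ωB97M-V/def2-TZVP on geometries from B3LYP-D3(BJ)/def2-SVP in the gas phase, and a barrier is counted from the reactant at its lowest located minimum. The calculation finds a barrier in electronic energy above the reactant at its lowest located minimum at ωB97M-V/def2-TZVP//B3LYP-D3(BJ)/def2-SVP in the gas phase that comes to 30.8 kcal/mol. For the climb to the saddle point, the blind forecast of 28.0 kcal/mol for the barrier in electronic energy above the reactant at its lowest located minimum at ωB97M-V/def2-TZVP//B3LYP-D3(BJ)/def2-SVP in the gas phase lies 2.8 kcal/mol under the calculated value.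

Where does the count start? A second starting point is open to us, and there we write down a barrier in electronic energy above the minimum at the reactant end of the path at ωB97M-V/def2-TZVP//B3LYP-D3(BJ)/def2-SVP in the gas phase that comes to 30.8 kcal/mol.

Next we keep the geometries and change the method. With the saddle point and the minima on both sides kept as optimised at B3LYP-D3(BJ)/def2-SVP, the barrier in electronic energy above the reactant at its lowest located minimum in the gas phase comes to 29.2 kcal/mol at B3LYP-D3(BJ)/def2-SVP, 27.5 kcal/mol at PBE0-D3(BJ)/def2-SVP, 29.8 kcal/mol at ωB97X-D/def2-TZVP and 30.8 kcal/mol at ωB97M-V/def2-TZVP. We can put each shift on the board as well. In electronic energy in the gas phase, the change from B3LYP-D3(BJ)/def2-SVP to PBE0-D3(BJ)/def2-SVP//B3LYP-D3(BJ)/def2-SVP lowers the barrier, counted from the reactant at its lowest located minimum, by 1.8 kcal/mol. In electronic energy in the gas phase, the change from B3LYP-D3(BJ)/def2-SVP to ωB97X-D/def2-TZVP//B3LYP-D3(BJ)/def2-SVP moves the barrier, counted from the reactant at its lowest located minimum, by 0.6 kcal/mol, which counts as about the same.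

Now we turn to where the step leads. The path ends with a reaction energy in electronic energy between the minima at the two ends of the path at ωB97M-V/def2-TZVP//B3LYP-D3(BJ)/def2-SVP in the gas phase that comes to 1.5 kcal/mol. The same two minima give a reaction energy in electronic energy between the minima at the two ends of the path at B3LYP-D3(BJ)/def2-SVP in the gas phase that comes to 0.2 kcal/mol. The two molecules give a reaction energy in electronic energy between the separate, relaxed molecules of the two sides at ωB97M-V/def2-TZVP//B3LYP-D3(BJ)/def2-SVP in the gas phase that comes to -0.1 kcal/mol. The blind forecast of 2.5 kcal/mol for the reaction energy in electronic energy between the separate, relaxed molecules of the two sides at ωB97M-V/def2-TZVP//B3LYP-D3(BJ)/def2-SVP in the gas phase lies 2.6 kcal/mol over the calculated value.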